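Begin at the methyl group on the chlorinated benzene ring of `C1(=O)c2c([n:3]([c:4](-[c:2]3[c:7](ccc(F)[cH:5]3)[O:1]C)[n:6]2)C(C)C)[C@@H](N1c1c(C)ccc(Cl)c1)c1c(cc(Cl)cc1)C`, compound P. That ring is bonded to the stereocentre carbon of a lactam ring. The lactam nitrogen bears a second benzene ring with methyl and chloro groups, and the lactam is fused to an imidazole ring. Moving round the imidazole ring past N3 brings us to C4, which is bonded to C2 of a benzene ring carrying fluoro and methoxy groups. That bond is the axis.

Now begin at the methyl group on the chlorinated benzene ring of `c1[cH:8][c:10]2c(cc[cH:16][c:15]2-[c:9]2[n:12][nH]c[c:11]2[C@@H]2[NH:13]c3c(C(=O)N2)cc(cc3C)Cl)cc1`, compound Q. That ring is fused to a second ring holding N13, a stereocentre carbon, an amide nitrogen and a carbonyl group. The stereocentre carbon is bonded to N13 and to C11 of a pyrazole ring, and the neighbouring ring atom C9 is bonded to C15 of a naphthalene unit. Here the axis is C9-C15.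

Behind both geometries and energies stands a neural network potential named OrbMol v2. Which atoms flank each axis? Next to the axis of compound P, C5 bears a hydrogen, C7 bears a methoxy group, N6 is bare and N3 bears a branched alkyl carbon. Of the four atoms beside the axis of compound Q, C11 bears a branched alkyl carbon, N12 is bare, C10 belongs to a fused ring and C16 bears a hydrogen. Alike in both, the axis joins a carbon of an azole ring to a carbon of an aromatic carbocycle. They differ there as follows: C4 stands between N3 and N6, while C9 stands between C11 and N12, and C2 belongs to a single benzene ring, while C15 belongs to a naphthalene unit.

Each shows the passage of two linked aromatic rings through a common plane. Which atoms meet on the way through? In the flat form of compound P C7 lines up with N6, and C5 with N3. In the flat form of compound Q C11 lines up with C16, and N12 with C10.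

Gas-phase electronic energy is meant, counted from the starting form. The motion passes through a saddle point 12.5 kcal/mol above the start for compound P. Each barrier comes from one starting conformer only. The end of compound P lies at 0.1 kcal/mol against the start, which counts as level. At the transition state the twist about C2-C4 of compound P comes to 6°; it is about 60° at the start and about 55° at the end. Where C7 of compound P passes N6, the nearest approach is O1···N6 at 2.56 Å.

The same motion costs a barrier of 7.1 kcal/mol for compound Q, against 5.1 kcal/mol for the reverse step of compound Q. The step of compound Q ends 2.0 kcal/mol above its start. The twist about C9-C15 of compound Q is about 85° at the start, 0° in the transition structure and about 85° at the end. The torsion angle C11-C9-C15-C10 of compound Q measures 180° at the saddle point. At the saddle point, where C11 of compound Q meets C16, N13···H16 is down to 2.29 Å. Where N12 of compound Q passes C10, the nearest approach is N12···H8 at 2.11 Å. One transition state was computed for each molecule, and more may exist. The angle N12-C9-C15 of compound Q moves from 122° through 121° in the transition state to 122°. The potential was built to copy ωB97M-V/def2-TZVPD. C9-C15 of compound Q goes from 1.48 Å at the start to 1.49 Å at the saddle point and to 1.48 Å at the end.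

From compound Q to compound P the barrier goes up by 5.4 kcal/mol. Away from the axes, compound P alone carries a second chlorinated benzene ring, on its lactam nitrogen. These molecules differ in more than the groups next to the axis.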